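Look at this step with me, and read it from left to right: `COc1ccc([Si:8](C)(C)[CH2:5][C:9]#[N:2])cc1>>COc1ccc([Si:8](C)(C)[N:2]=[C:9]=[CH2:5])cc1`. The forecaster pictured a migration through a cyclic arrangement of Si8, C5, C9 and N2, with silicon briefly five-coordinate. As drawn, from left to right, this step is a 1,3 shift of silicon from carbon to nitrogen in alpha-silyl nitriles.

What can you read off the drawing yourself? Si8 carries two methyl groups and an aryl ring with a methoxy group para to silicon. It sits on C5 in the reactant and on N2 in the product, so Si8-C5 breaks and Si8-N2 forms, and C5-C9 rises to a double bond.

How high should the climb be? The forecaster argued that silicon would tolerate expanded coordination far better than carbon. It judged that bending the linear cyano group and closing the cyclic arrangement would cost energy. It reasoned that the five-coordinate silicon would cushion this cost. The forecaster concluded that the barrier would stay below what a carbon or a hydrogen shift would need.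

And the shape of the transition state? The forecaster reasoned that a triple bond would give way to two cumulated double bonds, while a silicon-carbon bond would be traded for a somewhat stronger silicon-nitrogen bond. It thought that neither side would be strongly favoured. The forecaster concluded that the transition state would be central and that both changing bonds would be substantially stretched. The forecaster guessed a length for each bond, with Si8-C5 stretched and Si8-N2 partly formed.

Now you turn to the calculation, and you need one convention for its energies: unless the sentence names something else, read every energy as electronic energy at ωB97M-V/def2-TZVP on geometries from B3LYP-D3(BJ)/def2-SVP in the gas phase and every barrier as measured from the minimum at the reactant end of the path. So how high is the climb? With the saddle point and the minima on both sides kept as optimised at B3LYP-D3(BJ)/def2-SVP, the barrier in electronic energy above the minimum at the reactant end of the path in the gas phase comes to 54.5 kcal/mol at B3LYP-D3(BJ)/def2-SVP, 52.4 kcal/mol at B3LYP-D3(BJ)/def2-TZVP, 51.3 kcal/mol at M06-2X/def2-TZVP, 54.6 kcal/mol at ωB97X-D/def2-TZVP and 52.2 kcal/mol at ωB97M-V/def2-TZVP. The blind forecast of 33.0 kcal/mol for the barrier in electronic energy above the minimum at the reactant end of the path at ωB97M-V/def2-TZVP//B3LYP-D3(BJ)/def2-SVP in the gas phase was 19.2 kcal/mol too low. The whole step comes with a 9.4 kcal/mol reaction energy at ωB97M-V/def2-TZVP//B3LYP-D3(BJ)/def2-SVP in the gas phase, in electronic energy, between the minima at the two ends of the path. At this level, the reactant side is more strongly favoured than the forecaster expected.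

What does the saddle point look like? It has a single imaginary frequency of 357i cm-1. Take the bond that breaks, where the optimised structures have an Si8-C5 distance of 1.93 Å at the reactant end of the path and an Si8-C5 distance of 2.45 Å at the transition state. The forecast of 2.30 Å for Si8-C5 was 0.15 Å too short, which counts as a hit. Now take the bond that forms, with an Si8-N2 distance of 1.78 Å at the product end of the path and an Si8-N2 distance of 2.36 Å at the transition state. The forecast of 2.10 Å for Si8-N2 was 0.26 Å too short. Which of the two carries the motion over the saddle? Si8-N2 makes up 58% of the stretching of the two forming and breaking bonds in the imaginary mode, and Si8-C5 makes up 42% of the stretching of the two forming and breaking bonds in the imaginary mode.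

For what comes next, you need the terms: the charges are IAO charges and the bond orders are of Wiberg's kind, in the IAO basis, at B3LYP-D3(BJ)/def2-SVP. Where does the charge go on silicon? The calculation has Si8 with a charge of 1.11 e at the reactant end of the path and Si8 with a charge of 1.24 e at the transition state. On the nitrogen you find N2 with a charge of -0.27 e at the reactant end of the path and N2 with a charge of -0.38 e at the transition state.

How far have the bonds come? The saddle point carries Si8-N2 with a bond order of 0.18 and Si8-C5 with a bond order of 0.23. Along the carbon and nitrogen chain you see C5-C9 with a bond order of 1.30 and C9-N2 with a bond order of 2.37. Si8-N2 has covered 20% of the way to its product bond order, and Si8-C5 has covered 73% of the way to its product bond order. At the transition state, Si8-N2 is less advanced than Si8-C5, and the two bonds show a synchronicity of 0.44 at the transition state. The two forming and breaking bonds have made 47% of their change in bond order on average at the transition state. The blind forecast that the transition state would be central holds: this is a central transition state.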